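Here is the problem as it is set. We have `[H]/N=[C:6](\C)[C:8](C)=[C:5](N)[NH2:7]>>C[C:8]#[C:5]N.[H]/N=[C:6](\C)[NH2:7]`, one molecule giving two. The convention for the answer: energies are given in electronic energy at B3LYP-D3/TZVP in the gas phase, unless something else is named, and a barrier is counted from the reactant as the data set optimised it on its own. The energies are the RGD1 data set's own, at B3LYP-D3/TZVP; the set assigned the saddle point to this reaction with a trained classifier and reports no path followed from it at a DFT level; bond orders and charges are ours, at B3LYP-D3(BJ)/def2-SVP on the data set's geometries. How high is the barrier, and which of C6-N7 and C8-C6 has come further at the transition state?

We read the structures to begin with. In the reactant, C8 carries a methyl group, is singly bonded to the imine carbon C6 and doubly bonded to C5. C5 bears two amino groups, and N7 is one of them. In the products, N7 sits on C6, and C5 and C8 belong to an alkyne that keeps the other amino group. So C6-N7 forms, C8-C6 breaks and C5-N7 breaks. The four atoms C6, C8, C5 and N7 make up a ring of four at the saddle point, and nothing outside the molecule takes part.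

What would one expect from the drawing alone? The forecaster reasoned that a four-centre exchange with no helper should be costly, since overlap in so small a ring was thought to be poor. The forecaster argued that the imine carbon could accept the lone pair of N7, and that the remaining amino group could support C5 as N7 departs. The forecaster judged that the products would offer no thermodynamic relief for the barrier. For the geometry, the forecaster pictured the nitrogen held between two carbons that it thought alike in electrophilicity, so that both partial bonds should be long. It reasoned that the breaking bond would stay the shorter of the two, because C5 should keep some conjugation with N7.

Now the height. For this step the calculation gives an 82.7 kcal/mol barrier in electronic energy at B3LYP-D3/TZVP in the gas phase (above the reactant as the data set optimised it on its own). On that count, the blind forecast of 58.0 kcal/mol for the barrier in electronic energy at B3LYP-D3/TZVP in the gas phase (above the reactant as the data set optimised it on its own) came out 24.7 kcal/mol too low. For the balance of the two sides the calculation gives a reaction energy of 33.6 kcal/mol in electronic energy at B3LYP-D3/TZVP in the gas phase (between the molecules of the two sides, each as the data set optimised it on its own). The way back then has a reverse barrier of 49.0 kcal/mol in electronic energy at B3LYP-D3/TZVP in the gas phase (above the separate products, each as the data set optimised it on its own).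

Next, where does the nitrogen sit? The calculated saddle point shows lengths of 1.52 Å for C6-N7 and 1.63 Å for C8-C6 and 2.07 Å for C5-N7 at the transition state. For the new bond, the forecast of 2.02 Å for C6-N7 came out 0.50 Å too long. For the bond that N7 gives up, the forecast of 1.92 Å for C5-N7 came out 0.15 Å too short, which counts as a hit.

Distances alone leave open how far each bond has changed, and for that we turn to bond orders; bond orders are Wiberg bond orders in the IAO basis and charges are IAO charges, at B3LYP-D3(BJ)/def2-SVP on the data set's geometries. On the two bonds to nitrogen: C6-N7 has made 74% of its change in bond order at the transition state, and C5-N7 has made 71% of its change in bond order. On the carbon-carbon bond of the ring that has to go: C8-C6 has made 28% of its change in bond order. The calculation also finds C5-C8 with a bond order of 1.92. That brings us to the second question of the problem: at the transition state, C8-C6 is less advanced than C6-N7.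

In short: a barrier of 82.7 kcal/mol in electronic energy at B3LYP-D3/TZVP in the gas phase (above the reactant as the data set optimised it on its own); C6-N7 further along than C8-C6 at the transition state.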